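Question: for the step `c1csc([C:8]#[N+:2][O-:3])c1.CO[C:9](C)=[CH2:6]>>CO[C@:9]1(C)[O:3][N:2]=[C:8](c2cccs2)[CH2:6]1`, how high is the barrier, and by how much does the number differ from one level of theory to another?

Two bonds have to be made, C8-C6 and O3-C9, and the drawing shows none that breaks. C8 carries the thiophene ring and is the carbon of the nitrile oxide `[O-:3][N+:2]#[C:8]c1cccs1`; it is bonded to N2, which is bonded to O3. C9 carries a methoxy group and a methyl group, and C6 is the methylene end of the alkene `[CH2:6]=[C:9](C)OC`. C8-N2 is a triple bond on the left of the arrow and a double bond on the right, and C6-C9 drops to a single bond. C8, N2, O3, C9 and C6 make up the five-membered ring of `CO[C@@]1(C)CC(c2cccs2)=NO1`. As drawn, from left to right, this step is a 1,3-dipolar cycloaddition of a nitrile oxide to an alkene. At the saddle point the reacting atoms form a ring of five atoms.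

The saddle point and the minima on both sides were optimised at B3LYP-D3(BJ)/def2-SVP, and every other level here is a single point on those geometries. How high is the barrier at the geometry's own level? What does each single point give, and how large is each shift?

Here the level is B3LYP-D3(BJ)/def2-SVP in the gas phase, energies are told in electronic energy and a barrier is measured from the separated molecules, save where something else is named. The optimised saddle point lies at a barrier of 9.4 kcal/mol in electronic energy above the separated molecules at B3LYP-D3(BJ)/def2-SVP in the gas phase. The first single point yields a barrier of 14.8 kcal/mol in electronic energy above the separated molecules at B3LYP/6-31G(d)//B3LYP-D3(BJ)/def2-SVP in the gas phase. The second yields a barrier of 10.5 kcal/mol in electronic energy above the separated molecules at PBE0-D3(BJ)/def2-SVP//B3LYP-D3(BJ)/def2-SVP in the gas phase. Next comes a barrier of 16.8 kcal/mol in electronic energy above the separated molecules at M06-2X/def2-TZVP//B3LYP-D3(BJ)/def2-SVP in the gas phase. The last single point returns a barrier of 14.7 kcal/mol in electronic energy above the separated molecules at ωB97M-V/def2-TZVP//B3LYP-D3(BJ)/def2-SVP in the gas phase.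

Now the two ends of the step. The ring closure comes out with a reaction energy that comes to -45.9 kcal/mol in electronic energy between the separate, relaxed molecules of the two sides at B3LYP-D3(BJ)/def2-SVP in the gas phase. The first single point has a reaction energy that comes to -43.4 kcal/mol in electronic energy between the separate, relaxed molecules of the two sides at B3LYP/6-31G(d)//B3LYP-D3(BJ)/def2-SVP in the gas phase. The second has a reaction energy that comes to -52.4 kcal/mol in electronic energy between the separate, relaxed molecules of the two sides at PBE0-D3(BJ)/def2-SVP//B3LYP-D3(BJ)/def2-SVP in the gas phase. The third has a reaction energy that comes to -49.3 kcal/mol in electronic energy between the separate, relaxed molecules of the two sides at M06-2X/def2-TZVP//B3LYP-D3(BJ)/def2-SVP in the gas phase. The fourth has a reaction energy that comes to -53.8 kcal/mol in electronic energy between the separate, relaxed molecules of the two sides at ωB97M-V/def2-TZVP//B3LYP-D3(BJ)/def2-SVP in the gas phase.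

The shifts of the barrier remain, taken in the same sequence of levels. For the first single point, from B3LYP-D3(BJ)/def2-SVP to B3LYP/6-31G(d)//B3LYP-D3(BJ)/def2-SVP the barrier, counted from the separated molecules, rises by 5.4 kcal/mol; both barriers are in electronic energy in the gas phase. For the second, from B3LYP-D3(BJ)/def2-SVP to PBE0-D3(BJ)/def2-SVP//B3LYP-D3(BJ)/def2-SVP the barrier, counted from the separated molecules, rises by 1.1 kcal/mol; both barriers are in electronic energy in the gas phase. For the third, from B3LYP-D3(BJ)/def2-SVP to M06-2X/def2-TZVP//B3LYP-D3(BJ)/def2-SVP the barrier, counted from the separated molecules, rises by 7.4 kcal/mol; both barriers are in electronic energy in the gas phase. For the fourth, from B3LYP-D3(BJ)/def2-SVP to ωB97M-V/def2-TZVP//B3LYP-D3(BJ)/def2-SVP the barrier, counted from the separated molecules, rises by 5.3 kcal/mol; both barriers are in electronic energy in the gas phase.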